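The bonds at stake in `CC(=O)[C:8]#[N+:3][S-:2].CC[C:9]#[C:4]C(=O)OC>>CC[c:9]1[c:8](C(C)=O)[n:3][s:2][c:4]1C(=O)OC` can be named at once: C8-C9 and S2-C4 have to be made, and no bond has to be broken outright. Every atom of both molecules reappears in the product. What has to give way are two multiple bonds. C8-N3 is a triple bond as drawn in `CC(=O)C#[N+][S-]`, C9-C4 is a triple bond as drawn in `CCC#CC(=O)OC`, and each of them stands as a bond of the ring in `CCc1c(C(C)=O)nsc1C(=O)OC`.

The molecule with the acetyl group is a nitrile sulfide, a chain of three atoms: C8 carries the acetyl group and is joined to N3, N3 bears the formal positive charge, and S2 at the other end bears the formal negative charge. The other molecule is an alkyne whose two ends differ: C9 carries the ethyl group and C4 carries the methyl ester group. Set the two ends of the chain against the two ends of the alkyne and the product can be read off: C8 bonds to C9, S2 bonds to C4, and N3 gains no new neighbour.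

Three atoms from one molecule and two from the other close a five-membered ring, an isothiazole, running S2, N3, C8, C9, C4 and back to S2. In it the acetyl group stands on C8 beside N3, the ethyl group stands on C9 between C8 and C4, and the ester group stands on C4 beside S2. The product is drawn with no formal charge on any atom. This is one of the two ways of pairing the ends of the alkyne with the ends of the chain, and it is the only one drawn here. The calculation treats all of this as one step, with one saddle point between the pair of molecules and the ring.

No structure was relaxed in a solvent: each number there rests on single points at the gas-phase geometries and is set against the gas phase; energies are electronic, at B3LYP-D3(BJ)/def2-SVP, the barrier counted from the complex of the two partners; 0.5 kcal/mol or less counts as about the same. For the closing of this ring the calculation finds a barrier of 16.3 kcal/mol in the gas phase. Acetonitrile raises the barrier by 0.4 kcal/mol in the conductor-like model and raises it by 0.7 kcal/mol in SMD: the first counts as about the same as in the gas phase. Toluene raises the barrier by 0.2 kcal/mol in the conductor-like model and raises it by 0.6 kcal/mol in SMD: the first counts as about the same as in the gas phase. Acetonitrile and toluene leave the barrier about where the other does, 0.2 kcal/mol apart, both in the conductor-like model. The charges are IAO charges. The labelled atoms are, as drawn, C8, N3 and S2 of the nitrile sulfide and C9 and C4 of the alkyne: C8-C9 and S2-C4 are the new bonds at them, and C8-N3 and C9-C4 are the two triple bonds that end as ring bonds. The labelled atoms bear 0.16 e more charge, whatever its sign, at the transition state than at the reactant end of the path. Take 100 steps computed alike whose labelled atoms bear over 0.10 e more charge, signs aside, at the transition state: acetonitrile in the conductor-like model lowers the barrier in 64 of them, leaves it about the same in 21 and raises it in 15; this step is among the 21 with about the same barrier; in SMD acetonitrile raises this step's barrier.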